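`N#CC/[N:2]=[CH:4]/[C:7]1=[C:3]([CH3:1])CCCC1`

The bonds to be made and broken, H1-N2 and H1-C1, can be read from the reaction `N#CC/[N:2]=[CH:4]/[C:7]1=[C:3]([CH3:1])CCCC1>>N#CC[NH:2]/[CH:4]=[C:7]1/CCCC[C:3]1=[CH2:1]`. As drawn, from left to right, this step is a [1,5] sigmatropic shift of hydrogen from a methyl group, cis to the imine carbon and facing the lone pair of nitrogen, to the nitrogen of a 1-azadiene, giving a dienamine. The reactant is built on a six-membered carbocycle, closed by four methylene groups and one double bond in the ring. The ends of that ring double bond are C3 and C7. C3 carries the methyl carbon C1, which bears H1 and two other hydrogens. C7 carries the imine carbon C4, which bears one hydrogen and is double-bonded to N2. N2 carries a cyanomethyl group, a methylene carbon joined to a cyano group, and has no hydrogen of its own in the reactant. H1 passes from C1 to N2: H1-C1 breaks and H1-N2 forms. Along the chain between those two atoms, C1-C3 rises to a double bond, C3-C7 drops to a single bond, C7-C4 rises to a double bond, and C4-N2 drops to a single bond. In the product, C1 is a terminal methylene carbon on C3, and C4 is a carbon bearing one hydrogen on C7. Both carbon-carbon double bonds of the product lie outside the ring. N2 is an amine nitrogen bonded to the former H1, C4 and the cyanomethyl group. A reaction energy is the difference between the reactant and the product, each at its lowest located minimum; both levels are run on one set of geometries, from B3LYP-D3(BJ)/def2-SVP; all energies are electronic energies in the gas phase. This step's reaction energy reads 3.5 kcal/mol at M06-2X/def2-TZVP and 4.0 kcal/mol at ωB97M-V/def2-TZVP, a shift of +0.5 kcal/mol. For this class (193 counted steps), shifts run from +0.6 kcal/mol to +1.5 kcal/mol in eight cases of ten, with a median of +1.1 kcal/mol; among those counted, this step lies under that span. As to a further step of the class, the class's rule gives that step's reaction energy at ωB97M-V/def2-TZVP as the one at M06-2X/def2-TZVP plus 1.1 kcal/mol, give or take 0.5 kcal/mol (how far that span reaches from its median); the margin is on the shift between the two levels alone, not on how accurate either level is. Worked on this step, 3.5 kcal/mol plus 1.1 kcal/mol makes 4.6 kcal/mol, where ωB97M-V/def2-TZVP gives 4.0 kcal/mol; the difference, 0.6 kcal/mol, is outside the margin; taken over unchanged, the value at M06-2X/def2-TZVP would lie 0.5 kcal/mol from the one at ωB97M-V/def2-TZVP: closer than the rule's estimate.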